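Here are the bonds to be made and broken in `Fc1cccc([C@H:6]2O[CH2:4][CH:7]=[CH:5]2)c1>>Fc1cccc(-[c:6]2o[cH:4][cH:7][cH:5]2)c1.[H][H]`: H6-H4 forms, and H6-C6 and C4-H4 break. Where do H6 and H4 stand at the start? Walk around the five-membered ring of the reactant, `Fc1cccc([C@@H:6]2[CH:5]=[CH:7][CH2:4]O2)c1`: C6, the ring oxygen, C4, C7, C5, and back to C6. H6 stands on C6, the carbon that also carries the fluorophenyl ring, and H4 stands on C4, a methylene carbon. You can see that the two hydrogens that leave come from the two carbons flanking the oxygen, one from each. C4 has a second hydrogen, and that one stays. C6 is a stereocentre as drawn, with four different neighbours: H6, the oxygen, C5 and the fluorophenyl ring.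

What happens to the ring carbons? Count their bonds. C6 gives up H6, and C6-C5 rises to a double bond. C4 gives up H4, and C7-C4 rises to a double bond. C5 and C7 carry the double bond of the reactant, and C5-C7 drops to a single bond. Each of these two carbons keeps its one hydrogen and has three neighbours on both sides of the arrow. The ring therefore holds one double bond in the reactant and two in the product. That product, `Fc1cccc(-[c:6]2[cH:5][cH:7][cH:4]o2)c1`, is a furan ring with the fluorophenyl ring on C6, and the stereocentre of the reactant is gone. The second product, `[H][H]`, is dihydrogen. All six bond changes belong to the same step, with one saddle point between the reactant and the products. How high is that saddle point?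

Energies are electronic, at B3LYP-D3(BJ)/def2-SVP; the barrier is counted from the minimum at the reactant end of the path; each number in a solvent rests on single points at the gas-phase geometries and is set against the gas phase; 0.5 kcal/mol or less counts as about the same. The calculation gives the step a barrier of 48.3 kcal/mol in the gas phase. For acetonitrile, the conductor-like model raises the barrier by 0.5 kcal/mol; SMD raises it by 0.6 kcal/mol: the first counts as about the same as in the gas phase. For toluene, the conductor-like model raises the barrier by 0.3 kcal/mol; SMD raises it by 0.4 kcal/mol: both count as about the same as in the gas phase. The fluorophenyl ring stands on C6 in both the reactant and the furan product. In the conductor-like model the barrier comes out about the same in acetonitrile and in toluene: 0.2 kcal/mol apart. The ring oxygen keeps its bonds to C6 and C4 in the product. Charges are IAO charges. The named atoms are H6, H4 and the ring carbons C6, C4, C5 and C7: at them H6-C6 and C4-H4 break, H6-H4 forms, C6-C5 and C7-C4 rise to double bonds, and C5-C7 drops to a single bond. Signs aside, the named atoms bear 0.18 e less charge at the transition state than at the reactant end of the path. In every 100 steps computed alike whose named atoms bear over 0.10 e less charge, signs aside, at the transition state, acetonitrile in the conductor-like model lowers the barrier in 31, raises it in 34 and leaves it about the same in 35: this step belongs to the 35 with about the same barrier; in SMD acetonitrile raises this step's barrier.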